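`Fc1cccc([N:5]=[N+:1]=[N-:7])c1.C[C:8]#[CH:3]`

Five reacting atoms, N5, N1, N7, C3 and C8, make up the ring in which the bonds change at the saddle point of this step: `Fc1cccc([N:5]=[N+:1]=[N-:7])c1.C[C:8]#[CH:3]>>C[c:8]1[n:5](-c2cccc(F)c2)[n:1][n:7][cH:3]1`. As drawn, from left to right, this step is a 1,3-dipolar cycloaddition of an azide to an alkyne.

I read the two partners the way I read any pair of reagents. The azide `[N-:7]=[N+:1]=[N:5]c1cccc(F)c1` is a benzene ring with a fluorine on it and, meta to that fluorine, a chain of three nitrogens: N5 sits on the ring carbon, N1 in the middle carries the formal plus charge, and N7 at the end carries the formal minus charge. The alkyne `[CH:3]#[C:8]C` has a methyl group on C8 and a hydrogen on C3. Two bonds form, N5-C8 and N7-C3. The product `C[c:8]1[cH:3][n:7][n:1][n:5]1-c1cccc(F)c1` holds a ring of five atoms, three nitrogens and two carbons, with the aryl group on N5 and the methyl group on C8, side by side. C8-C3, a triple bond in the alkyne, is now a bond of that ring.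

A chemist planning to make this product has two questions. How high is the barrier on the way to it? And how far does that number differ from one level of theory to the next?

The saddle point and the minima on both sides were optimised at B3LYP-D3(BJ)/def2-SVP. Every other level is a single-point energy on those structures. What follows is electronic energy at B3LYP-D3(BJ)/def2-SVP in the gas phase, with each barrier counted from the separated molecules, wherever nothing else is named.

For the climb to the saddle point, the calculation gives a 14.2 kcal/mol barrier above the separated molecules, in electronic energy at B3LYP-D3(BJ)/def2-SVP in the gas phase. Next comes a 17.9 kcal/mol barrier above the separated molecules, in electronic energy at B3LYP/6-31G(d)//B3LYP-D3(BJ)/def2-SVP in the gas phase. With the geometry's own functional on another basis set, the figure is a 17.5 kcal/mol barrier above the separated molecules, in electronic energy at B3LYP-D3(BJ)/def2-TZVP//B3LYP-D3(BJ)/def2-SVP in the gas phase. A second functional on that same basis set arrives at a 16.9 kcal/mol barrier above the separated molecules, in electronic energy at PBE0-D3(BJ)/def2-TZVP//B3LYP-D3(BJ)/def2-SVP in the gas phase.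

Now the other side of the step, where the ring stands closed in the product. The optimised minima give a reaction energy that comes to -69.2 kcal/mol between the separate, relaxed molecules of the two sides, in electronic energy at B3LYP-D3(BJ)/def2-SVP in the gas phase. Next in line stands a reaction energy that comes to -65.5 kcal/mol between the separate, relaxed molecules of the two sides, in electronic energy at B3LYP/6-31G(d)//B3LYP-D3(BJ)/def2-SVP in the gas phase. Beside it stands a reaction energy that comes to -62.1 kcal/mol between the separate, relaxed molecules of the two sides, in electronic energy at B3LYP-D3(BJ)/def2-TZVP//B3LYP-D3(BJ)/def2-SVP in the gas phase. The second functional brings a reaction energy that comes to -72.6 kcal/mol between the separate, relaxed molecules of the two sides, in electronic energy at PBE0-D3(BJ)/def2-TZVP//B3LYP-D3(BJ)/def2-SVP in the gas phase.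

How far does each single point sit from the barrier on which the structures were found? Taking the levels in the same order, from B3LYP-D3(BJ)/def2-SVP to B3LYP/6-31G(d)//B3LYP-D3(BJ)/def2-SVP the barrier, counted from the separated molecules, rises by 3.7 kcal/mol; both barriers are in electronic energy in the gas phase. For the next level, from B3LYP-D3(BJ)/def2-SVP to B3LYP-D3(BJ)/def2-TZVP//B3LYP-D3(BJ)/def2-SVP the barrier, counted from the separated molecules, rises by 3.3 kcal/mol; both barriers are in electronic energy in the gas phase. And for the second functional, from B3LYP-D3(BJ)/def2-SVP to PBE0-D3(BJ)/def2-TZVP//B3LYP-D3(BJ)/def2-SVP the barrier, counted from the separated molecules, rises by 2.7 kcal/mol; both barriers are in electronic energy in the gas phase.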